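`C[N+:8](C)([O-:5])[CH2:2]/[CH:9]=[CH:4]/c1ccccn1`

Two methyl groups sit on N8 beside O5, and a pyridine ring sits on C4, joined through the ring carbon next to the ring nitrogen, in the step `C[N+:8](C)([O-:5])[CH2:2]/[CH:9]=[CH:4]/c1ccccn1>>C[N:8](C)[O:5][C@H:4](c1ccccn1)[CH:9]=[CH2:2]`. As drawn, from left to right, this step is a [2,3]-Meisenheimer rearrangement of an allylic amine oxide.

What is the molecule on the left? It is an amine oxide: N8 bears a formal positive charge and O5 a formal negative charge. The third carbon on N8 is the methylene C2. C2 is joined to C9, and C9 is double-bonded to C4, with C2 and the pyridine ring drawn trans across that double bond.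

What is the molecule on the right? It carries no formal charges. O5 links N8 to C4. C4 holds O5, one hydrogen, the pyridine ring and C9, and it is a stereocentre, drawn as one configuration. C9 and C2 make up a terminal vinyl group, with C2 as its methylene end.

Which bonds differ between the two sides? C4-O5 is a new bond on the product side. C2-N8 breaks and is gone from it. C4-C9 drops to a single bond, and C9-C2 rises to a double bond.

The two levels differ in how the energy is computed, not in the structures: the geometries are those of B3LYP-D3(BJ)/def2-SVP; the energies are electronic, in the gas phase; by reaction energy is meant the difference between the reactant and the product, each at its lowest located minimum. From B3LYP-D3(BJ)/def2-SVP to B3LYP-D3(BJ)/def2-TZVP this step's reaction energy goes from -12.0 kcal/mol to -8.1 kcal/mol: a shift of +3.9 kcal/mol. In this class, with 91 steps counted, the median shift is +3.5 kcal/mol, with eight of ten between +2.6 kcal/mol and +4.5 kcal/mol; this step, one of those counted, lies inside that span. For a further step in this class, its reaction energy at B3LYP-D3(BJ)/def2-SVP plus 3.5 kcal/mol stands for the one at B3LYP-D3(BJ)/def2-TZVP, usually to within 1.0 kcal/mol, that span's farthest reach from its median; it is the shift's spread that the margin measures: how near either level comes to the true value is another matter. For this step the rule yields -12.0 kcal/mol plus 3.5 kcal/mol, that is -8.5 kcal/mol, against -8.1 kcal/mol at B3LYP-D3(BJ)/def2-TZVP, a gap of 0.4 kcal/mol, inside the margin; taken over unchanged, the value at B3LYP-D3(BJ)/def2-SVP would lie 3.9 kcal/mol from the one at B3LYP-D3(BJ)/def2-TZVP.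

How often such an estimate holds was counted on some computed cases of the class; for further cases it may hold less often.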